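Here is the step as drawn, and you can read the groups on the reacting atoms straight off it: `C=C[C:2]#[N+:4][O-:5].C/[N:6]=[CH:9]/CC(F)F>>C=C[C:2]1=[N:4][O:5][C@H:9](CC(F)F)[N:6]1C`. The step drawn here, read from left to right, is a 1,3-dipolar cycloaddition of a nitrile oxide to an imine. What sits at each reacting atom? In the nitrile oxide, C2 carries a vinyl group and is triple-bonded to N4, which has a formal positive charge, while the terminal O5 has a formal negative charge. In the imine, N6 carries a methyl group, and C9 carries one hydrogen and a difluoroethyl group. Which bonds change? Two bonds form, C2-N6 and O5-C9: the imine nitrogen joins the nitrile oxide carbon, and the oxygen joins the imine carbon. N6-C9 drops to a single bond, and C2-N4, a triple bond in the nitrile oxide, is a double bond in the product. What do you get? A neutral ring of five atoms, C2, N4, O5, C9 and N6, with C9 as a new stereocentre. The geometries come from B3LYP-D3(BJ)/def2-SVP; the barriers, electronic energies in the gas phase, count from the separated molecules. +5.1 kcal/mol: by so much this step's barrier moves from B3LYP-D3(BJ)/def2-SVP, 2.7 kcal/mol, to ωB97M-V/def2-TZVP, 7.8 kcal/mol. Over 72 steps of the class, computed alike, that change has a median of +4.3 kcal/mol; its middle eight tenths run from +3.4 kcal/mol to +5.4 kcal/mol: this step lies inside that span. Take the barrier at B3LYP-D3(BJ)/def2-SVP of a next step computed alike and add the median of its class; the barrier at ωB97M-V/def2-TZVP should lie within 1.1 kcal/mol of that: it held in eight of ten or more of these steps. With nothing added this step's barriers at B3LYP-D3(BJ)/def2-SVP and at ωB97M-V/def2-TZVP lie 5.1 kcal/mol apart; the sum with the median, 7.0 kcal/mol, is 0.8 kcal/mol off, within the allowance. This step belongs to the 72 steps counted.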